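In `C[N+:1](C)([O-:8])[CH2:9]/[CH:4]=[CH:2]/c1ccc(F)cc1>>C[N:1](C)[O:8][C@H:2](c1ccc(F)cc1)[CH:4]=[CH2:9]`, C2-O8 has to be made and C9-N1 has to be broken.

As drawn, from left to right, this step is a [2,3]-Meisenheimer rearrangement of an allylic amine oxide.

What is the molecule on the left? N1 carries two methyl groups, the oxygen O8 and the methylene carbon C9; it bears a formal positive charge, and O8 bears a formal negative charge. C9 is joined to C4, and C4 is double-bonded to C2, with the double bond drawn trans. C2 carries one hydrogen and a para-fluorophenyl ring.

What links the two atoms of the new bond on that side? The path from O8 to C2 runs through N1, C9 and C4.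

What is the molecule on the right? N1 is neutral and carries two methyl groups and O8. O8 is uncharged and sits between N1 and C2. C2 has four different partners, namely O8, C4, a hydrogen and the fluorophenyl ring, and the drawing gives it one configuration. C4 and C9 make up a vinyl group, with C9 as its methylene end.

Which drawn bonds of the carbon chain change? C2-C4 drops to a single bond, and C4-C9 rises to a double bond.

Each reaction energy is taken between the reactant and the product, each at its lowest located minimum; the geometries come from B3LYP-D3(BJ)/def2-SVP and stay the same at both levels; electronic energies in the gas phase are used throughout.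

For this step the calculation gives a reaction energy of -12.4 kcal/mol at B3LYP-D3(BJ)/def2-SVP and of -11.1 kcal/mol at ωB97M-V/def2-TZVP; the shift is +1.3 kcal/mol.

Within the class, over 91 counted steps, the shift has its median at +3.3 kcal/mol; +1.3 kcal/mol to +4.1 kcal/mol holds eight of ten; among those counted, this step lies at the lower end of that span.

With a further step of this class in hand, the reaction energy at ωB97M-V/def2-TZVP is estimated as the one at B3LYP-D3(BJ)/def2-SVP plus 3.3 kcal/mol; 2.0 kcal/mol is the margin (how far that span reaches from its median); what the margin covers is the shift's spread among the counted steps, not the error of either level; a margin of more than half the median (2.0 kcal/mol on 3.3 kcal/mol) leaves the sign of the shift settled in eight cases of ten and its size open between +1.3 kcal/mol and +4.1 kcal/mol: what carries over is which way, not how far.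

On this step: -12.4 kcal/mol plus 3.3 kcal/mol gives -9.1 kcal/mol, where ωB97M-V/def2-TZVP gives -11.1 kcal/mol; the two values lie 2.0 kcal/mol apart, inside the margin; the rule aside, only 1.3 kcal/mol separates the value at B3LYP-D3(BJ)/def2-SVP from the value at ωB97M-V/def2-TZVP: the estimate lies further off than that.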